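`C/[C:7](N)=[CH:4]/C[CH2:2][CH:6]=O>>C[C:7](N)([CH:6]=O)[CH:4]1C[CH2:2]1`

As drawn, the starting chain carries an amino-substituted alkene at one end and an aldehyde at the other. The product has a three-membered carbon ring next to a carbon that bears the methyl, amino and formyl groups. Two bonds form, C2-C4 and C7-C6, and one bond breaks, C2-C6.

The IAO charges on the labelled atoms, at B3LYP-D3(BJ)/def2-SVP, in e, each at the reactant end of the path, at the transition state and at the product end: C2 -0.28, -0.31, -0.27; C6 0.28, 0.20, 0.26; C7 0.13, 0.08, 0.10; C4 -0.26, 0.04, -0.13.

C4 is the alkene carbon that bears a hydrogen and ends up in the cyclopropane ring, next to the carbon with the amino group. For this atom the calculation finds that C4 is more positive at the transition state than at either end of the path: by 0.30 e than at the reactant end, by 0.17 e than at the product end.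

Summed without regard to sign, the charge on the labelled atoms is smaller at the transition state than at either end of the path.

Again reactant end, transition state, product end of the path: the Wiberg orders (IAO basis, at B3LYP-D3(BJ)/def2-SVP) of the bonds that change: C2-C4 0.01, 0.31, 0.98; C7-C6 0.00, 0.65, 0.94; C2-C6 1.01, 0.59, 0.00; C7-C4 1.74, 1.12, 0.94.

C7-C6 ties the formyl carbon to the amino-bearing carbon, and C2-C4 closes the small ring. In the computed path, of the bonds that form or break, C7-C6, which forms, has come furthest at the transition state, 69% of its change in bond order, and C2-C4, which forms, least, 32%.

The synchronicity at the transition state is 0.77: it is counted only over the bonds that form or break (C2-C4, C7-C6 and C2-C6), not over those that only change their order, and 1 would mean that all of them have gone through the same share of their change in bond order.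

The Wiberg orders of an atom's own changing bonds, summed at the reactant end of the path, then at the transition state, then at the product end: C4 (C2-C4 and C7-C4): 1.75, 1.43, 1.92, with its lowest value at the transition state.

Where a labelled carbon or hydrogen atom with two or more changing bonds is more positive at the transition state than at either end of the path, the sum of these bonds' orders is lowest at the transition state, by 0.10 or more against both ends, in 84 of every 100 such atoms in the steps computed for this set as this one was, neither lowest nor highest by that much in 15, and highest in 1; C4 belongs to the 84 with the lowest sum at the transition state.

The formyl group leaves the methylene carbon C2 and lands on C7 through a ring of four reacting atoms. For this step the calculation gives a barrier in electronic energy above the minimum at the reactant end of the path at ωB97M-V/def2-TZVP//B3LYP-D3(BJ)/def2-SVP in the gas phase that comes to 77.4 kcal/mol.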